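The bond to be made in `Cc1cc(-c2ccccc2)c[n:8][c:6]1[N:5]=[N+:7]=[N-:3]>>Cc1cc(-c2ccccc2)c[n:8]2[c:6]1[n:5][n:7][n:3]2` is N8-N3, and none is drawn as breaking. As drawn, from left to right, this step is an azide-tetrazole ring closure. The reactant is a pyridine whose ring nitrogen is N8, and the ring carries three substituents. C6, the ring carbon next to N8, bears the azide chain through N5. The chain runs from N5 through N7 to the terminal N3, with double bonds drawn on both sides of N7, a formal positive charge on N7 and a formal negative charge on N3. The other ring neighbour of C6 carries a methyl group, and a phenyl group stands on the ring carbon opposite C6. N8 bears no substituent: its two neighbours are C6 and an unsubstituted ring carbon. N3 is bonded to N7 alone. C6 joins N8 to the chain, so a bond from N8 to N3 closes a ring of five atoms: N8, C6, N5, N7 and N3. The product is a fused bicycle in which this new ring of four nitrogens and one carbon shares N8 and C6 with the six-membered ring. N8 now has three bonds to ring atoms, N3 has two nitrogen neighbours, and no formal charges are drawn. C6-N5 gains double-bond character. Barriers from the reactant at its lowest located minimum, in electronic energy, in the gas phase, on geometries optimised at B3LYP-D3(BJ)/def2-SVP. 23.0 kcal/mol at M06-2X/def2-TZVP, 19.5 kcal/mol at ωB97M-V/def2-TZVP: this step's barrier moves by -3.5 kcal/mol between the two. In its class, 430 steps computed alike, the same change comes to -3.4 kcal/mol in the median and to between -3.6 kcal/mol and -2.9 kcal/mol in eight of ten: this step lies inside that span. For a next step computed alike, put the ωB97M-V/def2-TZVP barrier at the M06-2X/def2-TZVP barrier plus the class's median, allowance 0.5 kcal/mol: among the steps counted the allowance covered eight of ten or more. Taken as it is, this step's barrier at M06-2X/def2-TZVP misses the one at ωB97M-V/def2-TZVP by 3.5 kcal/mol; adding the median gives 19.6 kcal/mol and leaves 0.1 kcal/mol: within the allowance. The 430 steps counted do not include this step.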